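In `C=[C:7]=[CH:3][N:9](C)[C:4](C)=O>>C=[C:7]([C:4](C)=O)/[CH:3]=[N:9]/C`, the bond to be made is C4-C7 and the bond to be broken is N9-C4. The drawn reactant carries an acetyl group on N9, and N9 is also bonded to a methyl group and to C3. C3 is joined to C7 by a double bond, and C7 is joined to a terminal methylene carbon by a second double bond. In the drawn product the acetyl carbon C4 is bonded to C7, while N9 keeps its methyl group and its link to C3. N9-C3 rises to a double bond, and C3-C7 drops to a single bond. The acetyl group thus moves from N9 to C7. At the saddle point the reacting atoms C4, N9, C3 and C7 form a ring of four atoms.

The saddle point and the minima on both sides were optimised at B3LYP-D3(BJ)/def2-SVP in gas phase. On those geometries, M06-2X/def2-TZVP and ωB97M-V/def2-TZVP are single points. How high is the barrier of this shift at each of the three levels? How far does the number differ from one level to the next? And what does each level give for the energy between the two ends of the path?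

Barriers are counted from the minimum at the reactant end of the path; unless something else is named they are given in electronic energy, in the gas phase, at B3LYP-D3(BJ)/def2-SVP.

Start with the step from the geometry's own level to the first single point. In electronic energy in the gas phase, the change from B3LYP-D3(BJ)/def2-SVP to M06-2X/def2-TZVP//B3LYP-D3(BJ)/def2-SVP raises the barrier, counted from the minimum at the reactant end of the path, by 3.4 kcal/mol. The second single point stands on the same saddle point and the same minima. In electronic energy in the gas phase, the change from B3LYP-D3(BJ)/def2-SVP to ωB97M-V/def2-TZVP//B3LYP-D3(BJ)/def2-SVP raises the barrier, counted from the minimum at the reactant end of the path, by 1.4 kcal/mol.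

Now the barriers themselves, in the same order. For the acetyl transfer from N9 to C7, the geometry's own level gives a 43.4 kcal/mol barrier in electronic energy above the minimum at the reactant end of the path at B3LYP-D3(BJ)/def2-SVP in the gas phase. The first single point on the saddle point yields a 46.7 kcal/mol barrier in electronic energy above the minimum at the reactant end of the path at M06-2X/def2-TZVP//B3LYP-D3(BJ)/def2-SVP in the gas phase. The second single point yields a 44.8 kcal/mol barrier in electronic energy above the minimum at the reactant end of the path at ωB97M-V/def2-TZVP//B3LYP-D3(BJ)/def2-SVP in the gas phase.

The two ends of the path remain: the reactant with its acetyl group on N9, and the product with C4 on C7. For the step as drawn, the optimised minima come out with a -7.1 kcal/mol reaction energy in electronic energy between the minima at the two ends of the path at B3LYP-D3(BJ)/def2-SVP in the gas phase. The first single point on these two minima yields a -5.8 kcal/mol reaction energy in electronic energy between the minima at the two ends of the path at M06-2X/def2-TZVP//B3LYP-D3(BJ)/def2-SVP in the gas phase. The second single point on them yields a -7.7 kcal/mol reaction energy in electronic energy between the minima at the two ends of the path at ωB97M-V/def2-TZVP//B3LYP-D3(BJ)/def2-SVP in the gas phase.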